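Which bonds does the step `c1cncc(-[n:8]2[n:4][cH:1][n:3][n:2]2)c1>>c1cncc([N-:8][N+:4]#[CH:1])c1.[N:3]#[N:2]` change, and between which labelled atoms? N8 bears a pyridine ring, joined through the ring carbon meta to the pyridine nitrogen, and C1 bears one hydrogen. The step drawn here, read from left to right, is a loss of dinitrogen from a 2-substituted tetrazole to a nitrile imine. The reactant `c1cncc(-[n:8]2[n:4][cH:1][n:3][n:2]2)c1` holds a five-membered ring of four nitrogens and one carbon, in the sequence N8, N4, C1, N3, N2, and the ring closes from N2 back to N8. N8 stands between N2 and N4, while C1 stands between N4 and N3. Two bonds break, C1-N3 and N8-N2, and both lie in the ring. No new bond joins atoms that are apart in the reactant: every pair bonded on the product side is already bonded in the ring. One product, `[CH:1]#[N+:4][N-:8]c1cccnc1`, is an open chain running from the pyridine ring through N8 and N4 to C1. In it N8 carries a formal negative charge and N4 a formal positive charge, C1-N4 is drawn as a triple bond, and the hydrogen stands at the chain end on C1. The other product, `[N:3]#[N:2]`, is dinitrogen, made of N2 and N3 alone, with N2-N3 drawn as a triple bond. One set of geometries, optimised at B3LYP-D3(BJ)/def2-SVP, serves both levels; the energies are electronic, in the gas phase; reaction energies are differences between the separate, relaxed molecules of the two sides. For this step the calculation gives a reaction energy of 17.8 kcal/mol at M06-2X/def2-TZVP and of 21.1 kcal/mol at ωB97M-V/def2-TZVP: a shift of +3.3 kcal/mol. In this class, with 274 steps counted, the median shift is +3.6 kcal/mol, with eight of ten between +3.0 kcal/mol and +5.4 kcal/mol; among those counted, this step lies inside that span. Given a further step of the class, add 3.6 kcal/mol to the value at M06-2X/def2-TZVP, and the result estimates that step's reaction energy at ωB97M-V/def2-TZVP, usually to within 1.8 kcal/mol (how far that span reaches from its median); that margin is on the change of level alone. Applied to this step, the rule turns 17.8 kcal/mol into 21.4 kcal/mol (plus 3.6 kcal/mol), against 21.1 kcal/mol at ωB97M-V/def2-TZVP, 0.3 kcal/mol away, inside the margin.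

How often such an estimate holds was counted on some computed cases of the class; for further cases it may hold less often.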